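Take the two structures one at a time, and read them with me. In `Br[C:6]#[N+:5][O-:3]` you see a bromine on C6, and C6 is drawn with a triple bond to N5. N5 carries O3 and a formal plus charge, and O3 carries a formal minus charge. In `FC(F)(F)Oc1cccc([CH:7]=[O:9])c1` the carbonyl group is C7 and O9. O9 is bonded to C7 alone. C7 has one hydrogen and stands directly on a benzene ring, and the same ring carries a trifluoromethoxy group in the meta position to C7. So C6 and O3 are the two ends of the three-atom chain C6, N5, O3, and the carbonyl group offers C7 and O9 as its two atoms.

Now put the whole change on the board: `Br[C:6]#[N+:5][O-:3].FC(F)(F)Oc1cccc([CH:7]=[O:9])c1>>FC(F)(F)Oc1cccc([C@H:7]2[O:3][N:5]=[C:6](Br)[O:9]2)c1`. As drawn, from left to right, this step is a 1,3-dipolar cycloaddition of a nitrile oxide to a carbonyl group.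

Read off what the drawing demands. C6-O9 forms and O3-C7 forms, and O9-C7 drops to a single bond. C6-N5 stands as a double bond on the right-hand side, with the bromine still on C6. The benzene ring stays on C7, and the trifluoromethoxy group has no drawn bond change at all. The right-hand side, `FC(F)(F)Oc1cccc([C@H]2ON=C(Br)O2)c1`, holds a five-membered ring of two carbons, two oxygens and one nitrogen.

You have two things left to work out: how high the path climbs between the two sides, and where on it the transition state lies. To walk the path, you need our terms. Here the level is B3LYP-D3(BJ)/def2-SVP in the gas phase, energies are told in electronic energy and a barrier is measured from the complex of the two partners, save where something else is named. The bond orders are of Wiberg's kind, in the IAO basis.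

Keep your eye on C6-O9 and O3-C7 as we go: at 24% of the stretch of the path in which the bonds change, the electronic energy at B3LYP-D3(BJ)/def2-SVP in the gas phase is 14.7 kcal/mol above the complex of the two partners, with C6-O9 at 2.11 Å (bond order 0.17), O3-C7 at 2.29 Å (0.17).

Where does the transition state lie? The transition state is reached at 38% of the stretch of the path in which the bonds change. And is that early or late? Early or late is judged here by the bond orders: on average the two forming bonds have come 30% of their way at the transition state (early under 40%, late over 60%), which makes it early; the place on the way, in per cent of the stretch, is a second measure. How high does it stand? The calculation gives a barrier of 16.7 kcal/mol at B3LYP-D3(BJ)/def2-SVP in the gas phase, in electronic energy, above the complex of the two partners. Beside it stands a barrier of 17.0 kcal/mol at ωB97M-V/def2-TZVP//B3LYP-D3(BJ)/def2-SVP in the gas phase, in electronic energy, above the complex of the two partners. The path has a single stage.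

Now look again at C6-O9 and O3-C7: at 75% of the stretch of the path in which the bonds change, the electronic energy at B3LYP-D3(BJ)/def2-SVP in the gas phase is 3.0 kcal/mol below the complex of the two partners, with C6-O9 at 1.48 Å (bond order 0.88), O3-C7 at 1.84 Å (0.65). The point at 75% of that stretch is not the path's end: its energy stands 20.6 kcal/mol above the minimum at the product end of the path. The step as drawn carries a reaction energy of -23.6 kcal/mol at B3LYP-D3(BJ)/def2-SVP in the gas phase, in electronic energy, between the minima at the two ends of the path. With the geometries unchanged, a better level, ωB97M-V/def2-TZVP, gives this step a reaction energy of -35.1 kcal/mol.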